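`OC(CC[N:9](Cc1ccc(cc1)/N=N\c1cc(C(=O)O)c(cc1)O)CCC[CH2:3][Br:6])=O`

Two bonds concern me, N9-C3 and C3-Br6, and I set them against the drawn step: `OC(CC[N:9](Cc1ccc(cc1)/N=N\c1cc(C(=O)O)c(cc1)O)CCC[CH2:3][Br:6])=O>>c1(C[N+:9]2(CCC(O)=O)[CH2:3]CCC2)ccc(cc1)/N=N\c1ccc(c(c1)C(O)=O)O.[Br-:6]`. N9-C3 forms. C3-Br6 breaks. The step is a displacement of bromide by an amine of the same chain, which closes a ring.

I look at the atoms involved. N9 carries three carbon groups and no hydrogen. One is a chain of two methylene groups ending in a carboxylic acid group. Another is a methylene group on a benzene ring. A nitrogen-nitrogen double bond joins that ring to a second benzene ring, which bears a hydroxyl group and a carboxylic acid group. The third group on N9 is the chain that reacts. Three methylene groups separate N9 from C3, and C3 is a methylene carbon bearing Br6.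

The product has a five-membered ring. Its ring nitrogen bears a formal positive charge, and bromide leaves as a separate ion.

Now the geometry. What is the length of the bond that must break in the reactant? I note C3-Br6 measuring 1.95 Å at the reactant end. What lengths belong to the saddle point? There I find 1.98 Å for N9-C3 and 2.54 Å for C3-Br6 in the transition state. The new ring has an N9-C3 distance of 1.51 Å at the path's end.

I turn to bond orders: GFN2-xTB gave the bond orders, of Wiberg's kind. How far have N9-C3 and C3-Br6 changed at the saddle point? The calculation assigns a bond order of 0.37 for N9-C3 at the saddle and a bond order of 0.51 for C3-Br6.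

How high does the barrier lie? The geometries and energies were computed with OrbMol v2, a neural network potential. Gas-phase electronic energy is meant, counted from the starting minimum, except where stated. I write down a 27.4 kcal/mol barrier. Where does the step finish? I record a reaction energy of 0.3 kcal/mol, between the path's two minima, where the products remain together as an ion pair. The path was followed from one starting conformer. The potential imitates ωB97M-V/def2-TZVPD. The uphill reaction energy belongs to the gas phase. A polar solvent stabilises the ammonium and bromide ions, and there such a ring closure runs downhill.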